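A: Start with the ends of the chain in `FC(F)(F)[CH2:6]/[C:8](Cl)=[CH:4]\[CH:2]=[CH:10]/[CH:7]=[CH2:9]>>FC(F)(F)\[CH:6]=[C:8](Cl)/[CH:4]=[CH:2]\[CH:10]=[CH:7]/[CH3:9]`. C6 carries the trifluoromethyl group and H6, its neighbour C8 carries the chlorine, and C9 is a methylene end at the other terminus of the chain.

B: Which bonds must change?

A: H6-C6 breaks and H6-C9 forms. C6-C8, C4-C2 and C10-C7 each rise to a double bond, while C8-C4, C2-C10 and C7-C9 each drop to a single bond. The step drawn here, read from left to right, is a [1,7]-sigmatropic hydrogen shift.

B: What would one expect for the barrier from the drawing alone?

A: The forecaster reasoned that the chain should be flexible enough to bring C6 and C9 within reach. It expected good overlap at both ends of the hydrogen's path. The forecaster thought the trifluoromethyl group would make H6 somewhat acidic and that this would lower the cost of stretching H6-C6. It expected the chlorine on C8 to tune the conjugation and leave the geometry unblocked. The forecaster concluded that the shift should be quite accessible.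

B: And the energy of the whole step?

A: The forecaster reasoned that alkyl substitution and what it mistook for a longer conjugated array (reactant and product are both conjugated trienes) should favour the product. It expected the trifluoromethyl group on a double-bond carbon and the cis arrangement at C9 to take a little of that back. The forecaster concluded that the step should run downhill.

B: Counted from where, and in which energy?

A: Barriers are counted from the reactant at its lowest located minimum; unless something else is named they are given in electronic energy, in the gas phase, at ωB97M-V/def2-TZVP//B3LYP-D3(BJ)/def2-SVP. The calculation finds a barrier of 34.4 kcal/mol in electronic energy above the reactant at its lowest located minimum at ωB97M-V/def2-TZVP//B3LYP-D3(BJ)/def2-SVP in the gas phase. The blind forecast of 24.0 kcal/mol for the barrier in electronic energy above the reactant at its lowest located minimum at ωB97M-V/def2-TZVP//B3LYP-D3(BJ)/def2-SVP in the gas phase lies 10.4 kcal/mol under the calculated value.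

B: What do the other kinds of energy give?

A: Zero-point energy gives a barrier of 31.5 kcal/mol in electronic energy with zero-point energy above the reactant at its lowest located minimum at ωB97M-V/def2-TZVP//B3LYP-D3(BJ)/def2-SVP in the gas phase. With enthalpy the saddle point stands at a barrier of 30.7 kcal/mol in enthalpy above the reactant at its lowest located minimum at ωB97M-V/def2-TZVP//B3LYP-D3(BJ)/def2-SVP in the gas phase.

B: And free energy?

A: The harmonic treatment yields a barrier of 33.3 kcal/mol in free energy (harmonic, 1 atm) above the reactant at its lowest located minimum at ωB97M-V/def2-TZVP//B3LYP-D3(BJ)/def2-SVP in the gas phase, and the low modes after Grimme yield a barrier of 32.7 kcal/mol in free energy (low modes after Grimme, 1 atm) above the reactant at its lowest located minimum at ωB97M-V/def2-TZVP//B3LYP-D3(BJ)/def2-SVP in the gas phase.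

B: What does the standard state mean here?

A: The standard state names the reference concentration at which each dissolved species enters a free energy. Here the other standard state gives a barrier of 33.3 kcal/mol in free energy (harmonic, 1 M) above the reactant at its lowest located minimum at ωB97M-V/def2-TZVP//B3LYP-D3(BJ)/def2-SVP in the gas phase. Beside it stands a barrier of 32.7 kcal/mol in free energy (low modes after Grimme, 1 M) above the reactant at its lowest located minimum at ωB97M-V/def2-TZVP//B3LYP-D3(BJ)/def2-SVP in the gas phase.

B: Now the same geometries at other levels.

A: On the geometries optimised at B3LYP-D3(BJ)/def2-SVP, the saddle point's and those of the minima on both sides, the barrier in electronic energy above the reactant at its lowest located minimum in the gas phase comes to 26.9 kcal/mol at B3LYP-D3(BJ)/def2-SVP, 27.9 kcal/mol at B3LYP-D3(BJ)/6-31G(d), 31.5 kcal/mol at M06-2X/6-31G(d), 32.4 kcal/mol at ωB97X-D/def2-TZVP and 34.4 kcal/mol at ωB97M-V/def2-TZVP.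

B: And each against the geometry's own level?

A: Set against B3LYP-D3(BJ)/def2-SVP, B3LYP-D3(BJ)/6-31G(d)//B3LYP-D3(BJ)/def2-SVP moves the barrier, counted from the reactant at its lowest located minimum, by 1.0 kcal/mol, which counts as about the same, both in electronic energy in the gas phase. Next, set against B3LYP-D3(BJ)/def2-SVP, M06-2X/6-31G(d)//B3LYP-D3(BJ)/def2-SVP raises the barrier, counted from the reactant at its lowest located minimum, by 4.6 kcal/mol, both in electronic energy in the gas phase. Then, set against B3LYP-D3(BJ)/def2-SVP, ωB97X-D/def2-TZVP//B3LYP-D3(BJ)/def2-SVP raises the barrier, counted from the reactant at its lowest located minimum, by 5.5 kcal/mol, both in electronic energy in the gas phase.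

B: Where does the step lead?

A: The path ends with a 1.4 kcal/mol reaction energy in electronic energy between the minima at the two ends of the path at ωB97M-V/def2-TZVP//B3LYP-D3(BJ)/def2-SVP in the gas phase. The step also shows a 0.1 kcal/mol reaction energy in electronic energy between the minima at the two ends of the path at B3LYP-D3(BJ)/def2-SVP in the gas phase. The separate molecules show a 5.6 kcal/mol reaction energy in electronic energy between the separate, relaxed molecules of the two sides at ωB97M-V/def2-TZVP//B3LYP-D3(BJ)/def2-SVP in the gas phase. The blind forecast of -5.0 kcal/mol for the reaction energy in electronic energy between the separate, relaxed molecules of the two sides at ωB97M-V/def2-TZVP//B3LYP-D3(BJ)/def2-SVP in the gas phase lies 10.6 kcal/mol under the calculated value.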